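`CC(=O)[C:8]#[N+:2][O-:9].FC(F)(F)C(F)(F)[CH:3]=[CH2:7]`

Two bonds have to be made here, C8-C3 and O9-C7, and no bond is cut outright. The partners are `CC(=O)[C:8]#[N+:2][O-:9]`, where C8 carries an acetyl group and is triply bonded to N2, which in turn holds O9, and `FC(F)(F)C(F)(F)[CH:3]=[CH2:7]`, an alkene whose C3 carries the pentafluoroethyl group while C7 is a plain methylene end. The whole change reads `CC(=O)[C:8]#[N+:2][O-:9].FC(F)(F)C(F)(F)[CH:3]=[CH2:7]>>CC(=O)[C:8]1=[N:2][O:9][CH2:7][C@@H:3]1C(F)(F)C(F)(F)F`.

Going through the drawn structures: C8-C3 forms and O9-C7 forms. C8-N2 drops to a double bond. C3-C7 drops to a single bond. The product `CC(=O)[C:8]1=[N:2][O:9][CH2:7][C@@H:3]1C(F)(F)C(F)(F)F` has a ring of five atoms, made of C8, N2, O9, C7 and C3, with the acetyl group still on C8 and the fluorinated chain on the neighbouring C3. At the transition state the reacting atoms likewise form a ring of five.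

That leaves the questions a drawing cannot settle. How high is the barrier? Where on the path does the transition state lie? Is there any stop on the way, or does the ring close in a single go? And how far has each of the new bonds come at a given point?

A few conventions are needed to follow the path. In this text by bond order is meant the Wiberg bond order in the IAO basis, by charge the IAO charge. For the energies, what follows is electronic energy at B3LYP-D3(BJ)/def2-SVP in the gas phase wherever nothing else is named, with each barrier counted from the complex of the two partners.

Start at the reactant end and look at the two gaps that have to close, carbon to carbon and oxygen to carbon: at 3% of the stretch of the path in which the bonds change the electronic energy at B3LYP-D3(BJ)/def2-SVP in the gas phase is 8.6 kcal/mol above the complex of the two partners, with C8-C3 at 2.54 Å (bond order 0.06), O9-C7 at 2.66 Å (0.06).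

The next thing to look for is the top of the profile. According to the calculation, the transition state lies at 34% of the stretch of the path in which the bonds change, and judged by how far the bond changes have come, the transition state is early. The climb to it comes out as a 13.2 kcal/mol barrier in electronic energy above the complex of the two partners at B3LYP-D3(BJ)/def2-SVP in the gas phase. Single-point energies on the same geometries give a 15.1 kcal/mol barrier in electronic energy above the complex of the two partners at ωB97M-V/def2-TZVP//B3LYP-D3(BJ)/def2-SVP in the gas phase.

Is there a resting place beyond the top? On this point, the path runs in one stage.

How do the two new bonds progress? Computed along the path, C8-C3 is half changed at 48% of the stretch of the path in which the bonds change, and O9-C7 is half changed at 57% of that stretch.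

Between these two marks lies one further point worth a look, again with an eye on the same two distances and their bond orders: at 52% of the stretch of the path in which the bonds change the electronic energy at B3LYP-D3(BJ)/def2-SVP in the gas phase is 9.4 kcal/mol above the complex of the two partners, with C8-C3 at 1.97 Å (bond order 0.55), O9-C7 at 2.21 Å (0.40).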